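I start with what hangs on each reacting atom, as with any scheme. In the three-nitrogen partner `CC(=O)[N-:9]/[N+:8](C)=[N:7]/C`, N9 carries the formal negative charge and an acetyl group, N8 in the middle carries the formal positive charge and a methyl group, and N7 at the other end carries a methyl group and a double bond to N8. In the alkene `C/[CH:2]=[CH:3]/OC(F)(F)F`, C2 carries a methyl group and C3 carries the oxygen of a trifluoromethoxy group. Each of these two carbons also keeps one hydrogen. The step as drawn is `CC(=O)[N-:9]/[N+:8](C)=[N:7]/C.C/[CH:2]=[CH:3]/OC(F)(F)F>>CC(=O)[N:9]1[N:8](C)[N:7](C)[C@@H:3](OC(F)(F)F)[C@@H:2]1C`.

As drawn, from left to right, this step is a 1,3-dipolar cycloaddition of an azimine to an alkene.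

The product `CC(=O)[N:9]1[C@@H:2](C)[C@H:3](OC(F)(F)F)[N:7](C)[N:8]1C` holds a five-membered ring. Two bonds form, N7-C3 and N9-C2. N7-N8 drops to a single bond and C3-C2 drops to a single bond. In the ring, N9 with its acetyl group is bonded to C2 with its methyl group, and N7 with its methyl group is bonded to C3 with its trifluoromethoxy group. N8 stays between N7 and N9, and the formal charges are gone as drawn. The transition state on this path has the exo shape. Endo and exo go by the alkene's methyl group here, and not by its ether group.

Now to the calculation. Throughout, barriers are counted from the complex of the two partners; unless something else is named they are given in electronic energy, in the gas phase, at B3LYP-D3(BJ)/def2-SVP. Likewise, the bond orders are of Wiberg's kind, in the IAO basis and the charges are IAO charges.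

Three things are open for me: where the top of the path lies, how high it stands, and how the two new bonds keep pace with each other. Take the distance from N7 to C3 and the distance from N9 to C2. At 26% of the stretch of the path in which the bonds change the electronic energy at B3LYP-D3(BJ)/def2-SVP in the gas phase is 10.1 kcal/mol above the complex of the two partners, with N7-C3 at 2.40 Å (bond order 0.14), N9-C2 at 2.33 Å (0.15).

Where does the transition state lie? The transition state lies at 51% of the stretch of the path in which the bonds change. How high does it stand? The calculation gives a barrier in electronic energy above the complex of the two partners at B3LYP-D3(BJ)/def2-SVP in the gas phase that comes to 14.8 kcal/mol. A second calculation gives a barrier in electronic energy above the complex of the two partners at ωB97M-V/def2-TZVP//B3LYP-D3(BJ)/def2-SVP in the gas phase that comes to 19.3 kcal/mol.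

How far have the bond changes come there? Judged by how far the bond changes have come at the transition state, 38% on average (under 40% early, over 60% late), the transition state is early; the per cent of the stretch says where it lies on the way, which is another measure. Do N7-C3 and N9-C2 change together or one after the other? Along the path N9-C2 and N7-C3 change together. The path has a single stage. Which of the two has come further at the transition state? N9-C2 and N7-C3 are about equally far along at the transition state.

Turn once more to N7-C3 and N9-C2. At 99% of the stretch of the path in which the bonds change the electronic energy at B3LYP-D3(BJ)/def2-SVP in the gas phase is 25.0 kcal/mol below the complex of the two partners, with N7-C3 at 1.47 Å (bond order 1.03), N9-C2 at 1.58 Å (0.91). The point at 99% of that stretch is not the path's end: its energy stands 9.1 kcal/mol above the minimum at the product end of the path. The computed step has a reaction energy of -34.1 kcal/mol in electronic energy between the minima at the two ends of the path at B3LYP-D3(BJ)/def2-SVP in the gas phase.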